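`c1(-c2ccccc2)c[cH:2][c:3]([o:8]1)[C:1](=[O:6])[NH:7][c:5]1c(C)cccc1C`

Begin with what stays in place on both sides of the step: the furan ring with its phenyl ring, the carbonyl at C1, and the benzene ring with its two methyl groups, attached to N7 through C5. Here is the molecule: `c1(-c2ccccc2)c[cH:2][c:3]([o:8]1)[C:1](=[O:6])[NH:7][c:5]1c(C)cccc1C`. What kind of motion is this? No bond forms or breaks: this is a turn around the bond from carbon to nitrogen in an N-aryl amide. The bond to watch is C1-N7, and N7 also carries H7. A neural network potential named OrbMol v2 provided both energies and geometries.

The forecaster began with an ordinary secondary amide, C5 on the side of O6, and judged that the two ortho methyl groups stood the benzene ring nearly perpendicular, leaving the nitrogen lone pair with the carbonyl. O8 of a coplanar furan ring was taken to sit near H7 in a weak attractive contact. Turning about C1-N7, the forecaster reasoned, broke the overlap between lone pair and carbonyl and lost that contact, while conjugation with the electron-rich furan and the gas phase kept the barrier moderate. At the end, with H7 beside O6, the contact to O8 was gone and the dipoles less favourable, which placed the end above the start. At the transition state, N7 was expected to pyramidalise and lose double-bond character, stretching the axis.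

Now set those reasons beside the calculation. What does the turn cost? Numbers mean gas-phase electronic energy, counted from the first minimum. The calculation places a saddle point 16.4 kcal/mol above the start. The barrier rests on a single starting conformer. On the barrier the forecaster gave 17.0 kcal/mol, which is 0.6 kcal/mol too high. How does the end compare with the start? The end lies 3.0 kcal/mol above the start. The same profile gives 13.4 kcal/mol for the reverse step. The guess for end minus start, 4.0 kcal/mol, turned out 1.0 kcal/mol too high.

Go on to the geometry, and keep your eye on N7. Who stands beside the carbonyl oxygen? The side of O6 is held by C5 before the turn and by H7 after the turn. Two torsions track that exchange. The torsion angle O6-C1-N7-H7 runs from about -170° before the turn to 48° in the transition structure and to about -5° after the turn. At the transition state the dihedral angle O6-C1-N7-C5 comes to -70°; it is about -5° before the turn and about 165° after the turn. At the transition state both groups on N7 lean toward O6, one on each face of the carbonyl plane. What about the axis itself? C1-N7 is 1.36 Å before the turn, 1.44 Å at the transition state and 1.37 Å after the turn. The guess for the axis at the transition state, 1.43 Å, turned out 0.01 Å too short. The sum of the three bond angles at N7 moves from 359° through about 325° in the transition structure to 359°. The carbonyl stays in view too. Before the turn C1-O6 is 1.22 Å, at the saddle point 1.21 Å, after the turn 1.22 Å. What becomes of the contact between H7 and the furan oxygen? At the saddle point the distance H7···O8 is 3.5 Å; it is 2.3 Å before the turn and 4.4 Å after the turn. Does the motion stay confined to one bond? The group joined through C5-N7 turns as well. C1-C3 turns as well on the way. The twist about C1-C3 (zero when flat) goes from about 0° before the turn to about 15° at the saddle and to about 20° after the turn.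

A word on the figures themselves. The potential imitates ωB97M-V in def2-TZVPD. One boundary remains on this path. Only one of the two ways over the top was followed.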